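`Br[C:4]#[N+:5][O-:1].C/[N:6]=[CH:3]/CCC#N`

Five atoms, O1, N5, C4, N6 and C3, make up the ring in which the bonds change in `Br[C:4]#[N+:5][O-:1].C/[N:6]=[CH:3]/CCC#N>>C[N:6]1[C:4](Br)=[N:5][O:1][C@@H:3]1CCC#N`. As drawn, from left to right, this step is a 1,3-dipolar cycloaddition of a nitrile oxide to an imine. In `[O-:1][N+:5]#[C:4]Br`, C4 carries the bromine and is joined to N5, and N5 in turn bears O1, with a formal positive charge on N5 and a formal negative charge on O1. In `C/[N:6]=[CH:3]/CCC#N`, N6 carries a methyl group and is doubly bonded to C3, which bears a chain ending in a cyano group. Two new bonds must form, C4-N6 and O1-C3, and these close the ring. N6-C3 drops to a single bond. C4-N5, drawn triple in the reactant, stands double in the ring, with the bromine still on C4. How high does the saddle point between these two ends lie? And which number deserves the name of barrier, when the kind of energy, the level and the medium are all open?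

Unless the sentence names something else, read every energy as electronic energy at ωB97M-V/def2-TZVP on geometries from B3LYP-D3(BJ)/def2-SVP in the gas phase and every barrier as measured from the separated molecules. The saddle point then has a barrier of 8.5 kcal/mol in electronic energy above the separated molecules at ωB97M-V/def2-TZVP//B3LYP-D3(BJ)/def2-SVP in the gas phase. Zero-point energy is the vibrational energy that a molecule keeps even in its lowest vibrational state. With zero-point energy included, the saddle point has a barrier of 9.0 kcal/mol in electronic energy with zero-point energy above the separated molecules at ωB97M-V/def2-TZVP//B3LYP-D3(BJ)/def2-SVP in the gas phase. Enthalpy yields a barrier of 8.4 kcal/mol in enthalpy above the separated molecules at ωB97M-V/def2-TZVP//B3LYP-D3(BJ)/def2-SVP in the gas phase. Free energy yields a barrier of 20.7 kcal/mol in free energy (harmonic, 1 atm) above the separated molecules at ωB97M-V/def2-TZVP//B3LYP-D3(BJ)/def2-SVP in the gas phase. Treating the low modes after Grimme yields a barrier of 21.0 kcal/mol in free energy (low modes after Grimme, 1 atm) above the separated molecules at ωB97M-V/def2-TZVP//B3LYP-D3(BJ)/def2-SVP in the gas phase. Back with harmonic modes, changing the standard state yields a barrier of 18.8 kcal/mol in free energy (harmonic, 1 M) above the separated molecules at ωB97M-V/def2-TZVP//B3LYP-D3(BJ)/def2-SVP in the gas phase. With both changes in place, the same saddle point has a barrier of 19.1 kcal/mol in free energy (low modes after Grimme, 1 M) above the separated molecules at ωB97M-V/def2-TZVP//B3LYP-D3(BJ)/def2-SVP in the gas phase.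

The geometries now stay as they are while the method for the energy changes. With the saddle point and the minima on both sides kept as optimised at B3LYP-D3(BJ)/def2-SVP, the barrier in electronic energy above the separated molecules in the gas phase comes to 4.1 kcal/mol at B3LYP-D3(BJ)/def2-SVP, 5.9 kcal/mol at B3LYP-D3(BJ)/def2-TZVP, 6.7 kcal/mol at PBE0-D3(BJ)/def2-TZVP, 8.3 kcal/mol at ωB97X-D/def2-SVP and 8.5 kcal/mol at ωB97M-V/def2-TZVP. Three of these values can also be read against the level of the geometry itself. With B3LYP-D3(BJ)/def2-SVP as the reference, B3LYP-D3(BJ)/def2-TZVP//B3LYP-D3(BJ)/def2-SVP gives a barrier, counted from the separated molecules, that is 1.8 kcal/mol higher, in electronic energy in the gas phase. Next, with B3LYP-D3(BJ)/def2-SVP as the reference, PBE0-D3(BJ)/def2-TZVP//B3LYP-D3(BJ)/def2-SVP gives a barrier, counted from the separated molecules, that is 2.6 kcal/mol higher, in electronic energy in the gas phase. Likewise, with B3LYP-D3(BJ)/def2-SVP as the reference, ωB97X-D/def2-SVP//B3LYP-D3(BJ)/def2-SVP gives a barrier, counted from the separated molecules, that is 4.2 kcal/mol higher, in electronic energy in the gas phase.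

Solvent models come last, each applied to the same saddle point and the same separated molecules. Going from the gas phase to a conductor-like polarizable continuum model of acetonitrile at B3LYP-D3(BJ)/def2-SVP, in electronic energy, raises the barrier, counted from the separated molecules, by 2.5 kcal/mol. Then, going from the gas phase to the SMD (solvation model based on density) continuum model of acetonitrile at B3LYP-D3(BJ)/def2-SVP, in electronic energy, raises the barrier, counted from the separated molecules, by 1.4 kcal/mol. Next, going from the gas phase to a conductor-like polarizable continuum model of toluene at B3LYP-D3(BJ)/def2-SVP, in electronic energy, raises the barrier, counted from the separated molecules, by 1.3 kcal/mol. Finally, going from the gas phase to the SMD (solvation model based on density) continuum model of toluene at B3LYP-D3(BJ)/def2-SVP, in electronic energy, moves the barrier, counted from the separated molecules, by 1.0 kcal/mol: the two values count as about the same.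

The ring closes in `CN1C(Br)=NO[C@@H]1CCC#N`. The step shows a -39.9 kcal/mol reaction energy in electronic energy between the minima at the two ends of the path at B3LYP-D3(BJ)/def2-SVP in the gas phase. The step has a -47.7 kcal/mol reaction energy in electronic energy between the minima at the two ends of the path at ωB97M-V/def2-TZVP//B3LYP-D3(BJ)/def2-SVP in the gas phase.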